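Bonds to make and break in `[H]/N=[C:6](/C[O:2][CH:9]=O)[N:1]=C>>[H]/N=[C:6]1/C[O:2]1.C=[N:1][CH:9]=O`: C9-N1 and C6-O2 form, C9-O2 and C6-N1 break. A carbon-nitrogen bond forms, a carbon-oxygen bond forms, a carbon-nitrogen bond breaks and a carbon-oxygen bond breaks: this step and the other members of its class, steps that start from one molecule, taken from two public data sets and computed anew, share this pattern of bonds. The sorting looks at the changing bonds and at which of them share an atom, at nothing beyond in the molecule; the members hold up to 10 non-hydrogen atoms.

The reactant `[H]/N=[C:6](/C[O:2][CH:9]=O)[N:1]=C` is one open chain with no ring in it. C6 is the hub: it carries an imine nitrogen bearing a hydrogen, a methylene carbon, and N1. That methylene carbon is bonded to O2, the single-bonded oxygen of a formate ester. The formyl carbon of this ester is C9, which has one hydrogen and a carbonyl oxygen. N1 is an imine nitrogen as well, single-bonded to C6 and double-bonded to a terminal methylene group. Along the chain, N1 and C9 are the two ends of a stretch of five atoms: N1, C6, the methylene carbon, O2, C9. At the saddle point C6, O2, C9 and N1 form a ring of four atoms. Two molecules come out of the step. The first, `[H]/N=[C:6]1/C[O:2]1`, has a new ring of three atoms, made of C6, O2 and the methylene carbon, and O2 now bears C6 in place of C9. The second, `C=[N:1][CH:9]=O`, is a formyl imine: N1 now bears C9 in place of C6.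

Electronic energies in the gas phase, barriers from the minimum at the reactant end of the path; both levels on geometries from B3LYP-D3(BJ)/def2-SVP. Between M06-2X/def2-TZVP and ωB97M-V/def2-TZVP this step's barrier moves by -0.2 kcal/mol: from 76.9 kcal/mol to 76.7 kcal/mol. Its class, 107 steps computed alike, has a median of -2.1 kcal/mol for that change, with eight of ten from -3.6 kcal/mol to -0.8 kcal/mol: this step lies over the upper end of that span. Take the barrier at M06-2X/def2-TZVP of a next step computed alike and add the median of its class; the barrier at ωB97M-V/def2-TZVP should lie within 1.5 kcal/mol of that: eight of ten or more of the counted steps lay inside. Taken as it is, this step's barrier at M06-2X/def2-TZVP misses the one at ωB97M-V/def2-TZVP by 0.2 kcal/mol; the class's median added gives a sum of 74.8 kcal/mol, 1.9 kcal/mol away: outside the allowance; here the barrier at M06-2X/def2-TZVP taken as it is lies nearer than the sum. The 107 steps counted include this step.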